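`C[C:2]1(C)[CH2:5][C:3](=O)[N:8]1c1ccc(C#N)cc1`

A: I keep meeting several numbers for the barrier of one step; which of them is the barrier?

B: Look at C5-C3 and C2-N8 in `C[C:2]1(C)[CH2:5][C:3](=O)[N:8]1c1ccc(C#N)cc1>>C[C:2](C)=[CH2:5].N#Cc1ccc([N:8]=[C:3]=O)cc1`: those two bonds have to break. C5-C2 rises to a double bond, and N8-C3 rises to a double bond. The reactant holds a four-membered ring, and the step leaves two separate molecules. The two methyl groups stay on C2, and C5 becomes the methylene end of the alkene. C3 keeps its oxygen, and N8 keeps the aryl ring with its cyano group.

As drawn, from left to right, this step is a [2+2] cycloreversion of a beta-lactam to an alkene and an isocyanate.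

So the questions are plain. How high does the saddle point stand above the reactant? What becomes of that height as each further term of the energy enters? Every number to come belongs to this one saddle point and this one reactant, and what differs is the kind of energy being counted.

What follows is electronic energy at ωB97M-V/def2-TZVP on geometries from B3LYP-D3(BJ)/def2-SVP in the gas phase, with each barrier counted from the reactant at its lowest located minimum, wherever nothing else is named. Begin with the bare quantity: the calculation gives a barrier of 49.7 kcal/mol in electronic energy above the reactant at its lowest located minimum at ωB97M-V/def2-TZVP//B3LYP-D3(BJ)/def2-SVP in the gas phase. Next comes the zero-point energy, and with it the step has a barrier of 46.4 kcal/mol in electronic energy with zero-point energy above the reactant at its lowest located minimum at ωB97M-V/def2-TZVP//B3LYP-D3(BJ)/def2-SVP in the gas phase. Seen as a shift, the barrier, counted from the reactant at its lowest located minimum, falls by 3.3 kcal/mol when electronic energy with zero-point energy takes the place of electronic energy at B3LYP-D3(BJ)/def2-SVP in the gas phase.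

The enthalpy of activation is the difference in enthalpy between the saddle point and the reactant, which puts the thermal energy of vibration, rotation and translation on top of the zero-point energy. With that term in place, the step shows a barrier of 47.1 kcal/mol in enthalpy above the reactant at its lowest located minimum at ωB97M-V/def2-TZVP//B3LYP-D3(BJ)/def2-SVP in the gas phase. As a shift, the barrier, counted from the reactant at its lowest located minimum, falls by 2.6 kcal/mol when enthalpy takes the place of electronic energy at B3LYP-D3(BJ)/def2-SVP in the gas phase.

Free energy is the next kind, and its harmonic form gives a barrier of 44.1 kcal/mol in free energy (harmonic, 1 atm) above the reactant at its lowest located minimum at ωB97M-V/def2-TZVP//B3LYP-D3(BJ)/def2-SVP in the gas phase. Seen as a shift, the barrier, counted from the reactant at its lowest located minimum, falls by 5.6 kcal/mol when free energy (harmonic, 1 atm) takes the place of electronic energy at B3LYP-D3(BJ)/def2-SVP in the gas phase. Treating the low modes after Grimme leads to a barrier of 45.1 kcal/mol in free energy (low modes after Grimme, 1 atm) above the reactant at its lowest located minimum at ωB97M-V/def2-TZVP//B3LYP-D3(BJ)/def2-SVP in the gas phase. Here too, as a shift, the barrier, counted from the reactant at its lowest located minimum, falls by 4.6 kcal/mol when free energy (low modes after Grimme, 1 atm) takes the place of electronic energy at B3LYP-D3(BJ)/def2-SVP in the gas phase.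

The last choice is the standard state. Harmonic modes at that second standard state give a barrier of 44.1 kcal/mol in free energy (harmonic, 1 M) above the reactant at its lowest located minimum at ωB97M-V/def2-TZVP//B3LYP-D3(BJ)/def2-SVP in the gas phase. The Grimme treatment there gives a barrier of 45.1 kcal/mol in free energy (low modes after Grimme, 1 M) above the reactant at its lowest located minimum at ωB97M-V/def2-TZVP//B3LYP-D3(BJ)/def2-SVP in the gas phase.

Where does the step lead? The path ends with a 19.0 kcal/mol reaction energy in electronic energy between the minima at the two ends of the path at ωB97M-V/def2-TZVP//B3LYP-D3(BJ)/def2-SVP in the gas phase. The calculation finds a 17.6 kcal/mol reaction energy in electronic energy between the minima at the two ends of the path at B3LYP-D3(BJ)/def2-SVP in the gas phase.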